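The reactant `C[C:6](=O)[NH:1][CH:8](ON)[CH:3](C)C` is one open-chain molecule in which an acetyl group sits on the nitrogen N1, making N1 an amide nitrogen that also carries one hydrogen. The other neighbour of N1 is C8, a carbon that bears one hydrogen, an aminooxy group bound through its oxygen, and an isopropyl group. The step is drawn as `C[C:6](=O)[NH:1][CH:8](ON)[CH:3](C)C>>C[C:6](=O)[CH:3](C)C.[H]/[N:1]=[CH:8]/ON`. The steps of one class all share one pattern of changing bonds between the same elements; in this step a carbon-carbon bond forms, a carbon-carbon bond breaks, a carbon-nitrogen bond breaks and a carbon-nitrogen single bond becomes a double bond; the members are steps that start from one molecule, taken from two public data sets and computed anew. In the steps of one class the same bonds change and the same ones share an atom; the members have at most 10 non-hydrogen atoms.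

The four reacting atoms lie along one chain of the reactant, running from C6 through N1 and C8 to C3. C6 is the carbonyl carbon of the acetyl group and bears a methyl group and the carbonyl oxygen beside its bond to N1. C3 is the central carbon of the isopropyl group and bears two methyl groups and one hydrogen beside its bond to C8. C6 and C3 stand at the two ends of this chain, and they are the atoms that become bonded: C3-C6 is the new bond. The C6-N1 bond breaks, which separates the acetyl group from the nitrogen. The C3-C8 bond breaks, which separates the isopropyl group from C8. C8-N1 rises to a double bond. At the saddle point the reacting atoms form a ring of four atoms. Two molecules result: the ketone `C[C:6](=O)[CH:3](C)C`, in which C6 now bears C3 in place of N1, and the imine `[H]/[N:1]=[CH:8]/ON`, in which N1 and C8 are joined by a double bond.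

Measured from the minimum at the reactant end of the path, the two barriers share one level, B3LYP-D3(BJ)/def2-SVP, which also gave geometries and harmonic frequencies; the gas counts as ideal, 1 atm, 298.15 K; in this class one molecule passes through the saddle point. Three terms lead from the electronic barrier to the free energy of activation: zero-point energy, thermal enthalpy, and minus the temperature times the entropy, each as a change. This step has an electronic barrier of 90.4 kcal/mol; in free energy it stands at 89.2 kcal/mol: a correction of -1.2 kcal/mol. The class is counted over 151 steps: their median correction is -3.0 kcal/mol, and four in five of them fall between -4.1 kcal/mol and -1.5 kcal/mol; the step told here lies over that range. A margin of 1.5 kcal/mol around the electronic barrier less 3.0 kcal/mol took in at least four in five of these steps: keep it for a further step. What the median correction gives here, 87.4 kcal/mol, misses the computed 89.2 kcal/mol by 1.8 kcal/mol: outside the margin.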